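How high is the barrier of the step `CC(=O)[C:8]#[N+:9][S-:2].CO[C@H](C)[CH:3]=[O:6]>>CO[C@H](C)[C@@H:3]1[C:8](C(C)=O)=[N:9][S:2][O:6]1`, and how much does that number depend on the level of theory?

Start with the bonds. Two bonds have to be made: C8-C3 forms between the nitrile carbon and the aldehyde carbon, and S2-O6 forms between the terminal sulfur and the carbonyl oxygen. No pair of bonded atoms comes apart in the drawing. C3-O6 drops to a single bond, and C8-N9, drawn triple on the left, stands double on the right. The product holds a ring of five atoms as drawn: C3, C8, N9, S2 and O6. The ketone group stays on C8, and the carbon bearing the methoxy group stays on C3.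

As drawn, from left to right, this step is a 1,3-dipolar cycloaddition of a nitrile sulfide to a carbonyl group.

This way round is one of two ways in which these two partners could add; calculation alone does not settle which way such partners take in an experiment.

Two questions are open here. How high does the saddle point between these structures stand, and how far does that figure differ from one level to the next?

The saddle point and the minima on both sides were optimised at B3LYP-D3(BJ)/def2-SVP, and each of the other levels below is a single point on those structures. Unless the sentence names something else, read every energy as electronic energy at B3LYP-D3(BJ)/def2-SVP in the gas phase and every barrier as measured from the separated molecules. For the saddle point, the calculation arrives at a barrier that comes to 8.1 kcal/mol in electronic energy above the separated molecules at B3LYP-D3(BJ)/def2-SVP in the gas phase. The step as a whole comes with a reaction energy of -22.7 kcal/mol in electronic energy between the separate, relaxed molecules of the two sides at B3LYP-D3(BJ)/def2-SVP in the gas phase.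

Now the other levels, taken one at a time. What does B3LYP/def2-SVP give? This single point yields a barrier that comes to 17.0 kcal/mol in electronic energy above the separated molecules at B3LYP/def2-SVP//B3LYP-D3(BJ)/def2-SVP in the gas phase. In electronic energy in the gas phase, the change from B3LYP-D3(BJ)/def2-SVP to B3LYP/def2-SVP//B3LYP-D3(BJ)/def2-SVP raises the barrier, counted from the separated molecules, by 8.9 kcal/mol. The step as a whole then carries a reaction energy of -14.3 kcal/mol in electronic energy between the separate, relaxed molecules of the two sides at B3LYP/def2-SVP//B3LYP-D3(BJ)/def2-SVP in the gas phase.

What of PBE0-D3(BJ)/def2-SVP, a second functional on the same basis set? The saddle point there carries a barrier that comes to 6.7 kcal/mol in electronic energy above the separated molecules at PBE0-D3(BJ)/def2-SVP//B3LYP-D3(BJ)/def2-SVP in the gas phase. In electronic energy in the gas phase, the change from B3LYP-D3(BJ)/def2-SVP to PBE0-D3(BJ)/def2-SVP//B3LYP-D3(BJ)/def2-SVP lowers the barrier, counted from the separated molecules, by 1.4 kcal/mol. For the whole step, this single point has a reaction energy of -29.6 kcal/mol in electronic energy between the separate, relaxed molecules of the two sides at PBE0-D3(BJ)/def2-SVP//B3LYP-D3(BJ)/def2-SVP in the gas phase.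

Next comes a change of basis set alone, to B3LYP-D3(BJ)/def2-TZVP. The computed saddle point now stands with a barrier that comes to 11.8 kcal/mol in electronic energy above the separated molecules at B3LYP-D3(BJ)/def2-TZVP//B3LYP-D3(BJ)/def2-SVP in the gas phase. In electronic energy in the gas phase, the change from B3LYP-D3(BJ)/def2-SVP to B3LYP-D3(BJ)/def2-TZVP//B3LYP-D3(BJ)/def2-SVP raises the barrier, counted from the separated molecules, by 3.7 kcal/mol. The two ends of the step are separated by a reaction energy of -23.0 kcal/mol in electronic energy between the separate, relaxed molecules of the two sides at B3LYP-D3(BJ)/def2-TZVP//B3LYP-D3(BJ)/def2-SVP in the gas phase.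

Finally, M06-2X/6-31G(d) differs in functional and basis set alike. On the same structures, we find a barrier that comes to 11.8 kcal/mol in electronic energy above the separated molecules at M06-2X/6-31G(d)//B3LYP-D3(BJ)/def2-SVP in the gas phase. In electronic energy in the gas phase, the change from B3LYP-D3(BJ)/def2-SVP to M06-2X/6-31G(d)//B3LYP-D3(BJ)/def2-SVP raises the barrier, counted from the separated molecules, by 3.7 kcal/mol. The step as a whole comes out with a reaction energy of -29.0 kcal/mol in electronic energy between the separate, relaxed molecules of the two sides at M06-2X/6-31G(d)//B3LYP-D3(BJ)/def2-SVP in the gas phase. Outside that comparison, ωB97M-V/def2-TZVP, which benchmarks usually find more accurate, gives this step a reaction energy of -34.0 kcal/mol on the same geometries. ωB97M-V/def2-TZVP also gives this step a barrier of 11.7 kcal/mol, though there it is not clearly the better level.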